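On the left of this drawing a formyl group and a carbamoyl group share one bridging oxygen, and beside them stands ethene: `NC(=O)O[CH:4]=[O:8].C=[CH2:5]>>C=[CH:5][CH:4](OC(N)=O)[OH:8]`. Its class: steps of two public data sets, computed anew, in which bonds between the same elements form, break and change their order in the same pattern.

In the left-hand molecule the reacting carbon is C4, the formyl carbon. It carries one hydrogen, a double bond to O8, and a single bond to the bridging oxygen. That oxygen leads on to the carbamoyl carbon, which holds its own carbonyl oxygen and an amino group. No bond of the carbamoyl end changes in this step. The partner is a bare hydrocarbon: C5 carries H5, a second hydrogen and a double bond to a methylene end, and no substituent sits on either of its two carbons.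

Four bonds are involved. C4-C5 forms, joining the two molecules carbon to carbon. O8-H5 forms as well, and C5-H5 breaks, so the hydrogen H5 passes from the ethene carbon to the formyl oxygen. C4-O8 drops to a single bond. The carbon-carbon double bond at C5 is drawn on both sides of the reaction. At the saddle point the reacting atoms form a ring of four atoms, made up of C4, C5, H5 and O8.

New in the product are the carbon-carbon link and a hydroxyl group. C4 now bears the hydroxyl oxygen O8, the bridging oxygen of the carbamoyl group, its original hydrogen and a vinyl group, which makes four different neighbours on that carbon. C5 now bears C4 in place of H5.

Gas phase, electronic energies, barriers from the separated molecules; the geometries come from B3LYP-D3(BJ)/def2-SVP. The barrier of this step: 77.0 kcal/mol at B3LYP/def2-SVP; 73.0 kcal/mol at B3LYP-D3(BJ)/def2-SVP; the move, -4.0 kcal/mol. In its class, 89 steps computed alike, the same change comes to -4.8 kcal/mol in the median and to between -6.6 kcal/mol and -3.8 kcal/mol in eight of ten: this step lies inside that span. In eight of ten or more of these steps the class's median, added to the barrier at B3LYP/def2-SVP, gave the barrier at B3LYP-D3(BJ)/def2-SVP to within 1.8 kcal/mol: on a next step of the class computed alike allow for that much. On this step itself 77.0 kcal/mol with the median added gives 72.2 kcal/mol, 0.8 kcal/mol from the 73.0 kcal/mol at B3LYP-D3(BJ)/def2-SVP: within that allowance; without the median added the miss is 4.0 kcal/mol; this step is one of the 89 steps counted.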